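`Cl[C:4]#[N+:6][O-:8].COC(=O)[C:9]1=[CH:2]C(=O)C=CC1=O`

What do the drawings themselves settle? In every member the dipole `[O-:8][N+:6]#[C:4]Cl` carries a chlorine on C4, and C4 is joined through N6 to O8. Its partner is a quinone ring in which C2 bears a hydrogen and C9 bears the group that varies. C2 and C9 are joined by the ring double bond, and each of them stands next to a ring carbonyl. The group on C9 is methoxycarbonyl in `COC(=O)C1=CC(=O)C=CC1=O`, chloro in `O=C1C=CC(=O)C(Cl)=C1`, acetyl in `CC(=O)C1=CC(=O)C=CC1=O`, fluoro in `O=C1C=CC(=O)C(F)=C1` and bromo in `O=C1C=CC(=O)C(Br)=C1`.

Which bonds must change? The drawn change is the same in all five, here for the methoxycarbonyl member: `Cl[C:4]#[N+:6][O-:8].COC(=O)[C:9]1=[CH:2]C(=O)C=CC1=O>>COC(=O)[C@:9]12C(=O)C=CC(=O)[C@H:2]1[C:4](Cl)=[N:6][O:8]2`. C4-C2 and O8-C9 form, C4-N6 drops from a triple to a double bond, and C2-C9 drops to a single bond. At the transition state the reacting atoms C4, N6, O8, C9 and C2 form a ring of five atoms. As drawn, the members fall into two groups. In the methoxycarbonyl and acetyl members a carbonyl carbon is bonded to C9. In the chloro, fluoro and bromo members a halogen atom is bonded to C9 directly. Either way, the variation sits on a reacting atom.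

What might that do to the barrier? The forecaster reasoned that the dipole would act as the nucleophile toward the quinone. It reasoned that negative charge would gather on C9, and that a group able to carry this charge should make the barrier smaller. The forecaster expected that the acetyl member would have the smallest barrier. The methoxycarbonyl member should come second because its alkoxy oxygen would blunt the pull of the carbonyl. The forecaster expected that the three halogens would stand above these two, with bromo slightly below chloro because bromine would accommodate charge the better. The forecaster thought that fluoro would have the highest barrier because its lone pairs would repel the charge on C9.

How high are the barriers, then? What follows is electronic energy at ωB97M-V/def2-TZVP on geometries from B3LYP-D3(BJ)/def2-SVP in the gas phase wherever nothing else is named, with each barrier counted from the separated molecules. The blind forecast that the barriers would rise in the order the acetyl member, the methoxycarbonyl member, the bromo member, the chloro member and the fluoro member holds as far as the calculation tells them apart: in rising order of the barrier in electronic energy above the separated molecules at ωB97M-V/def2-TZVP//B3LYP-D3(BJ)/def2-SVP in the gas phase: the acetyl member, 2.2 kcal/mol; the methoxycarbonyl member, 4.1 kcal/mol; the bromo member, 6.7 kcal/mol, and the chloro member, 6.8 kcal/mol, and the fluoro member, 6.8 kcal/mol, about the same.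

How wide is the spread? The series spans a range of 4.6 kcal/mol between the lowest and the highest value of the barrier in electronic energy above the separated molecules at ωB97M-V/def2-TZVP//B3LYP-D3(BJ)/def2-SVP in the gas phase in the series. A sceptic asks for a second reading of the same climb. The calculation offers a range of 5.0 kcal/mol between the lowest and the highest value of the barrier in electronic energy above the separated molecules at B3LYP-D3(BJ)/def2-SVP in the gas phase in the series. The acetyl member comes out with a barrier of -3.1 kcal/mol in electronic energy above the separated molecules at B3LYP-D3(BJ)/def2-SVP in the gas phase for the acetyl member. Beside it stands a barrier of -1.5 kcal/mol in electronic energy above the separated molecules at B3LYP-D3(BJ)/def2-SVP in the gas phase for the methoxycarbonyl member.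

Now the end points of each reaction. The methoxycarbonyl case has a reaction energy for the methoxycarbonyl member of -52.7 kcal/mol in electronic energy between the separate, relaxed molecules of the two sides at ωB97M-V/def2-TZVP//B3LYP-D3(BJ)/def2-SVP in the gas phase. Next stands a reaction energy for the chloro member of -51.6 kcal/mol in electronic energy between the separate, relaxed molecules of the two sides at ωB97M-V/def2-TZVP//B3LYP-D3(BJ)/def2-SVP in the gas phase. The acetyl case shows a reaction energy for the acetyl member of -53.7 kcal/mol in electronic energy between the separate, relaxed molecules of the two sides at ωB97M-V/def2-TZVP//B3LYP-D3(BJ)/def2-SVP in the gas phase. With fluoro on C9 comes a reaction energy for the fluoro member of -56.8 kcal/mol in electronic energy between the separate, relaxed molecules of the two sides at ωB97M-V/def2-TZVP//B3LYP-D3(BJ)/def2-SVP in the gas phase. Then comes a reaction energy for the bromo member of -51.4 kcal/mol in electronic energy between the separate, relaxed molecules of the two sides at ωB97M-V/def2-TZVP//B3LYP-D3(BJ)/def2-SVP in the gas phase. Does the reaction energy go along with the barrier here? Among the five members, in four of the six pairs that differ in both, the lower barrier in electronic energy above the separated molecules at ωB97M-V/def2-TZVP//B3LYP-D3(BJ)/def2-SVP in the gas phase goes with the lower reaction energy between the separate, relaxed molecules of the two sides, in the other two with the higher: the two do not go one way together; in one further pair the barrier differs though the reaction energy does not.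

How far have the two new bonds come at the transition state? Here by bond order is meant the Wiberg bond order in the IAO basis, at B3LYP-D3(BJ)/def2-SVP. The transition state is early in all five members.

What of the distance at the varied carbon? The optimised structures have an O8-C9 distance of 2.39 Å at the transition state of the methoxycarbonyl member, an O8-C9 distance of 2.43 Å at the transition state of the chloro member and an O8-C9 distance of 2.40 Å at the transition state of the acetyl member. The remaining two have an O8-C9 distance of 2.37 Å at the transition state of the fluoro member and an O8-C9 distance of 2.42 Å at the transition state of the bromo member.

And the bond orders? Taking the fluoro case, C4-C2 stands at 27% of its change in bond order at the transition state of the fluoro member, and O8-C9 stands at 17% of its change in bond order. For the bromo case, C4-C2 stands at 30% of its change in bond order at the transition state of the bromo member, and O8-C9 stands at 17% of its change in bond order. Across the pair of new bonds, the two forming bonds have made 22% of their change in bond order on average at the transition state of the acetyl member, and the two forming bonds have made 23% of their change in bond order on average at the transition state of the chloro member.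

How evenly do the two bonds change? The calculation has a synchronicity of 0.76 at the transition state of the methoxycarbonyl member, a synchronicity of 0.73 at the transition state of the chloro member and a synchronicity of 0.75 at the transition state of the acetyl member. The last two values are a synchronicity of 0.79 at the transition state of the fluoro member and a synchronicity of 0.73 at the transition state of the bromo member.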